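Here is the step in front of me: `C[C:3](=[O:7])[N:1](C)[SiH2:9]CC#N>>C/[C:3]([O:7][SiH2:9]CC#N)=[N:1]\C`.

The forecaster's first thought was that silicon would swing over from N1 to O7 and sit shared between them. The step drawn here, read from left to right, is a 1,3-shift of a silyl group from nitrogen to oxygen.

I read the structures. Si9 carries two hydrogens and a cyanomethyl group. N1 bears a methyl group and C3 bears another. Si9-N1 breaks and Si9-O7 forms. N1-C3 rises to a double bond and C3-O7 drops to a single bond.

Now the forecaster's case. The forecaster reasoned that silicon would tolerate such a bridge well. It reasoned that the cyano group would make Si9 more electrophilic and lower the barrier. The forecaster judged the two methyl groups to be spectators. The forecaster concluded that these effects would keep the barrier down. The forecaster expected Si9-N1 and Si9-O7 to be elongated partial bonds of similar length. It reasoned that Si9-N1 should be slightly the longer because the oxygen bond would be intrinsically shorter. The forecaster assumed the two ends would be close in energy and the bridge would look symmetric, so it pictured the transition state as central.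

I commit to an order of questions: lengths, then height, then the shape of the saddle point.

The breaking bond comes up for inspection now. The calculation starts me with Si9-N1 measuring 1.78 Å at the reactant end of the path. The optimised saddle point has Si9-N1 measuring 2.02 Å at the transition state. The forecast of 2.05 Å for Si9-N1 is 0.03 Å longer than the calculated value and counts as a hit.

Now the new bond. The product end has Si9-O7 measuring 1.70 Å at the product end of the path. Back at the saddle point I read Si9-O7 measuring 1.88 Å at the transition state. The forecast of 1.98 Å for Si9-O7 is 0.10 Å longer than the calculated value and counts as a hit.

I need energies now. Energies are given in electronic energy at M06-2X/def2-TZVP//B3LYP-D3(BJ)/def2-SVP in the gas phase, unless something else is named, and a barrier is counted from the minimum at the reactant end of the path. I take the balance of the step to begin with, and next comes a 3.8 kcal/mol reaction energy in electronic energy between the minima at the two ends of the path at M06-2X/def2-TZVP//B3LYP-D3(BJ)/def2-SVP in the gas phase. At this level the two ends lie further apart in energy than the forecaster assumed. How high is the climb? The calculation gives a barrier in electronic energy above the minimum at the reactant end of the path at M06-2X/def2-TZVP//B3LYP-D3(BJ)/def2-SVP in the gas phase that comes to 10.6 kcal/mol. The blind forecast of 24.0 kcal/mol for the barrier in electronic energy above the minimum at the reactant end of the path at M06-2X/def2-TZVP//B3LYP-D3(BJ)/def2-SVP in the gas phase lies 13.4 kcal/mol over the calculated value.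

One last question remains, and it needs one more convention: by bond order is meant the Wiberg bond order in the IAO basis, by charge the IAO charge, at B3LYP-D3(BJ)/def2-SVP. I begin with the atoms. At the reactant end I note Si9 with a charge of 0.92 e at the reactant end of the path, N1 with a charge of -0.44 e and O7 with a charge of -0.49 e. At the saddle point I note Si9 with a charge of 0.95 e at the transition state, N1 with a charge of -0.35 e and O7 with a charge of -0.53 e.

Then the bonds. The two bonds to silicon show a bond order of 0.50 for Si9-O7 and a bond order of 0.46 for Si9-N1. The two bonds around C3 show a bond order of 1.55 for N1-C3 and a bond order of 1.25 for C3-O7.

How far has each bond come? Si9-O7 stands at 64% of its change in bond order. Si9-N1 stands at 49% of its change in bond order. Along the path the bonds change in one stage. The two forming and breaking bonds have made 56% of their change in bond order on average at the transition state. The blind forecast that the transition state would be central holds: the saddle point is central.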